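`c1coc([C:7]#[N+:6][N-:9][C:2]2=[C:1]([CH3:5])CCC2)c1`

Bonds to make and break, H5-C7 and H5-C5: where do they stand in `c1coc([C:7]#[N+:6][N-:9][C:2]2=[C:1]([CH3:5])CCC2)c1>>c1coc(/[CH:7]=[N:6]/[N:9]=[C:2]2/CCC[C:1]2=[CH2:5])c1`? As drawn, from left to right, this step is a [1,6] shift of hydrogen from a methyl group, cis to the dipole on the far carbon of the vinyl group, to the nitrile carbon of an N-vinyl nitrile imine, giving an azine. This shift is one of two rival steps of this nitrile imine, and this calculation does not show it to beat the other, ring closure to a 4H-pyrazole. What are you looking at in the reactant? C7 carries a furan ring, joined through the ring carbon next to the oxygen, and a triple bond to N6. N6 bears the formal plus charge and N9 the formal minus charge. N9 is bonded to C2, a member of a five-membered ring of carbon atoms, and C2 has a double bond to its ring neighbour C1. C1 carries the methyl carbon C5, and H5 is one of the three hydrogens on C5. How far apart are the two ends? Count along C5, C1, C2, N9, N6 and C7 and you reach six atoms. What is new in the product? C7 now bears the former H5 beside the furan ring, and N6-C7 is a double bond. The formal charges are gone. C2-N9 rises to a double bond, C1-C2 drops to a single bond, and C5-C1 rises to a double bond, leaving C5 as a methylene end with two hydrogens on the ring. On geometries from B3LYP-D3(BJ)/def2-SVP throughout: electronic energies in the gas phase, with barriers from the reactant at its lowest located minimum. This step's barrier is 28.6 kcal/mol at B3LYP/def2-SVP and 26.3 kcal/mol at B3LYP-D3(BJ)/def2-SVP: it moves by -2.3 kcal/mol. Computed alike, 99 steps of its class show a median move of -2.5 kcal/mol; eight of ten of those steps lie between -3.3 kcal/mol and -0.9 kcal/mol: this step lies inside that span. The class's median added to the barrier at B3LYP/def2-SVP estimates the barrier at B3LYP-D3(BJ)/def2-SVP for a next step computed alike, 1.6 kcal/mol being the allowance: for eight of ten or more of the counted steps the allowance was enough. If nothing is added, this step's barrier at B3LYP/def2-SVP is 2.3 kcal/mol off the one at B3LYP-D3(BJ)/def2-SVP; the sum with the median, 26.1 kcal/mol, is 0.2 kcal/mol off, within the allowance. This step is itself among the 99 steps counted.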